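`C/[CH:3]=[C:1](/N)C[C:7](O)=[O:6]`

The ring to keep in view: at the saddle point the reacting atoms C1, C3, O6 and C7 form a ring of four atoms, and the reaction as drawn is `C/[CH:3]=[C:1](/N)C[C:7](O)=[O:6]>>C[C@H:3]1[O:6][C@@:7]2(O)C[C@:1]21N`. A class here gathers steps in which the same bonds change; in this step a carbon-carbon bond forms, a carbon-oxygen bond forms, a carbon-carbon double bond becomes a single bond and a carbon-oxygen double bond becomes a single bond; its fellow members are steps that start from one molecule, from a public data set, recomputed here. For the class it counts which bonds change and which of them share an atom, nothing else in the molecule; no member has more than 9 non-hydrogen atoms.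

Note to self, start with the reactant. It is an open-chain carboxylic acid with an amino group on an alkene carbon. C1 carries that amino group, holds the double bond to C3, and links through one methylene carbon to C7. C3 has a methyl group and one hydrogen. C7 is the carboxyl carbon, with a hydroxyl group and the double bond to O6.

Bond by bond: C7-C1 forms, joining the carboxyl carbon to the amino-bearing alkene carbon. C3-O6 forms, joining the carbonyl oxygen to the methyl-bearing alkene carbon. C1-C3 drops to a single bond, and C7-O6 drops to a single bond.

The product has two fused rings. The new C7-C1 bond closes a three-membered ring with the methylene carbon, and the new C3-O6 bond closes a second ring that shares the C7-C1 edge. C1 bears the amino group, C3 the methyl group and a hydrogen, C7 the hydroxyl group, and O6 is an ether oxygen between C3 and C7.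

Measured from the minimum at the reactant end of the path, the two barriers share one level, B3LYP-D3(BJ)/def2-SVP in the gas phase, which also gave geometries and harmonic frequencies; in this class one molecule passes through the saddle point. Vibrations keep half a quantum each even at absolute zero: the zero-point energy; its change on the way to the saddle point goes into the barrier. With zero-point energy the barrier of this step reads 81.6 kcal/mol, in electronic energy 83.4 kcal/mol: they differ by the correction, -1.8 kcal/mol. Counted over 107 of the class's steps, the correction has a median of -1.6 kcal/mol; the middle four fifths reach from -2.5 kcal/mol to -1.0 kcal/mol; the step told here lies inside that range. For a further step of the class: its electronic barrier less 1.6 kcal/mol, margin 0.9 kcal/mol: enough in at least four of five counted steps. Tried on this step: 83.4 kcal/mol with 1.6 kcal/mol taken off comes to 81.8 kcal/mol; the calculation gives 81.6 kcal/mol: 0.2 kcal/mol off, inside the margin.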